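`C=C/[CH:6]=[CH:7]\[CH:4]=[CH:8]/[CH2:2]COC>>C=C[CH2:6]/[CH:7]=[CH:4]\[CH:8]=[CH:2]\COC`

`C=C/[CH:6]=[CH:7]\[CH:4]=[CH:8]/[CH2:2]c1ccc(F)cc1>>C=C[CH2:6]/[CH:7]=[CH:4]\[CH:8]=[CH:2]\c1ccc(F)cc1`

Each of the two reactions drawn here, read from left to right, is a [1,5]-sigmatropic hydrogen shift.

What stays the same in both reactions is the reacting chain of C2, C8, C4, C7 and C6, with a vinyl group on C6 at one end. Each reactant is an open-chain triene: C6 and C7 are joined by a double bond, C7 and C4 by a single bond, C4 and C8 by a double bond, and C8 and C2 by a single bond. C2 is a saturated carbon that bears two hydrogen atoms, one of them H2. In the methoxymethyl member and the 4-fluorophenyl member alike, H2-C6 forms and H2-C2 breaks. C2-C8 rises to a double bond, and C4-C7 rises to a double bond. C8-C4 drops to a single bond, and C7-C6 drops to a single bond. The one group that is changed stands on C2, the atom that loses H2: a methoxymethyl group in one member, a 4-fluorophenyl group in the other. Each product has C6 as a saturated carbon between the vinyl group and C7, and a diene of C7, C4, C8 and C2, with the changed group on C2.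

The two barriers have the same kind of zero: the reactant at its lowest located minimum; no lower barrier is named where the two lie within 1.0 kcal/mol; electronic energy and the level B3LYP-D3(BJ)/def2-SVP apply to every barrier here; no structure is optimised anew in the solvent model: the geometries are the gas-phase ones.

In the gas phase the barrier is 38.3 kcal/mol for the methoxymethyl member and 35.9 kcal/mol for the 4-fluorophenyl member: the two lie 2.4 kcal/mol apart, and the 4-fluorophenyl member has the lower barrier.

The methoxymethyl member comes to a barrier of 39.4 kcal/mol in a conductor-like polarizable continuum model of acetonitrile, the 4-fluorophenyl member to one of 36.8 kcal/mol; between the two lies a gap of 2.6 kcal/mol, the 4-fluorophenyl member being the lower.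

From the gas phase to the conductor-like model of acetonitrile the methoxymethyl member's barrier moves by +1.1 kcal/mol and the 4-fluorophenyl member's by +0.9 kcal/mol; the gap between the two, counted as the 4-fluorophenyl member's barrier less the methoxymethyl member's, changes from -2.4 kcal/mol to -2.6 kcal/mol, by 0.2 kcal/mol.

Over 155 counted pairs, made of 114 reactions of this class, barriers move by 0.4 kcal/mol in the median, gaps by 0.2 kcal/mol, each taken without its sign; in eight of ten pairs the gap moves by 0.6 kcal/mol at most; counted over the 61 pairs whose gap is called in the gas phase: the same order in the conductor-like model of acetonitrile in 56, the other order in none, too close to call in 5; this pair is one of those counted.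

As for a further pair of this class, the estimate of the gap in the conductor-like model of acetonitrile is the gap in the gas phase, to within 0.6 kcal/mol in eight cases of ten; against a gap's 0.2 kcal/mol, a barrier's own median move is 0.4 kcal/mol: twice as much or more; these numbers are on the change of medium alone, not on how true the continuum model is.

Worked on this pair: a move of 0.2 kcal/mol, within the allowance of 0.6 kcal/mol; the pair's order holds: the 4-fluorophenyl member has the lower barrier in the gas phase and in the conductor-like model of acetonitrile.

How often such an estimate holds was counted on some computed cases of the class; for further cases it may hold less often.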